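Cyclobutyl member: `C=C/[CH:9]=[CH:1]\[CH:8]=[CH:2]/[CH2:4]C1CCC1>>C=C[CH2:9]/[CH:1]=[CH:8]\[CH:2]=[CH:4]\C1CCC1`

4-fluorophenyl member: `C=C/[CH:9]=[CH:1]\[CH:8]=[CH:2]/[CH2:4]c1ccc(F)cc1>>C=C[CH2:9]/[CH:1]=[CH:8]\[CH:2]=[CH:4]\c1ccc(F)cc1`

As drawn, from left to right, either reaction is a [1,5]-sigmatropic hydrogen shift.

One change between the two structures: the group on C4, a cyclobutyl ring in the cyclobutyl member and a 4-fluorophenyl ring in the 4-fluorophenyl member. The cyclobutyl ring has four carbons. The 4-fluorophenyl ring has six, with the fluorine para to the point of attachment. The rest of the drawing is identical, atom for atom. Each reactant is an open chain with three conjugated double bonds: a terminal vinyl group on C9, then C1-C9, then C2-C8, with C8-C1 as the single bond between those two. C2 is bonded to C4, a saturated carbon carrying H4, a second hydrogen and the group.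

For both members, the H4-C4 bond breaks and the H4-C9 bond forms, so H4 ends up at the far end of the five-carbon stretch C4, C2, C8, C1, C9. In the same step, C4-C2 and C8-C1 each rise to a double bond, while C2-C8 and C1-C9 each drop to a single bond. The changed group sits directly on an atom that loses a bond. Each product has a saturated C9 between the untouched vinyl group and a conjugated diene, and the group stands on C4 at the end of that diene.

Every barrier below is an electronic energy in the gas phase; gaps of 1.0 kcal/mol or less are left uncalled; the energies at both levels rest on the geometries optimised at B3LYP-D3(BJ)/def2-SVP; either member's barrier starts from the reactant at its lowest located minimum.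

The barriers at B3LYP/def2-SVP are 42.5 kcal/mol for the cyclobutyl member and 38.9 kcal/mol for the 4-fluorophenyl member; between the two lies a gap of 3.6 kcal/mol, the 4-fluorophenyl member being the lower.

At B3LYP-D3(BJ)/def2-SVP, the cyclobutyl member has a barrier of 39.7 kcal/mol and the 4-fluorophenyl member one of 35.9 kcal/mol; the gap is 3.8 kcal/mol, and the lower barrier is the 4-fluorophenyl member's.

Set against B3LYP/def2-SVP, B3LYP-D3(BJ)/def2-SVP moves the cyclobutyl member's barrier by -2.8 kcal/mol and the 4-fluorophenyl member's by -3.0 kcal/mol; the 4-fluorophenyl member's barrier less the cyclobutyl member's makes a gap of -3.6 kcal/mol before the change and of -3.8 kcal/mol after, a move of 0.2 kcal/mol.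

Taking the counted pairs of the class together, 243 pairs of 139 reactions, barriers move by 2.5 kcal/mol in the median, gaps by 0.3 kcal/mol, each taken without its sign; in eight of ten pairs the gap moves by 0.8 kcal/mol at most; taken over the 113 pairs whose gap is called at B3LYP/def2-SVP: the same order at B3LYP-D3(BJ)/def2-SVP in 99, the other order in 1, too close to call in 13; the class's count takes in this pair too.

As for a further pair of this class, carry the gap over from B3LYP/def2-SVP to B3LYP-D3(BJ)/def2-SVP unchanged and allow 0.8 kcal/mol, which covers eight cases of ten; the barriers themselves move at least twice as far: 2.5 kcal/mol in the median against 0.3 kcal/mol; none of these numbers says how accurate either level is.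

Here the gap moves by 0.2 kcal/mol, which is within the allowance of 0.8 kcal/mol; and the order stands: the lower barrier is the 4-fluorophenyl member's at B3LYP/def2-SVP and at B3LYP-D3(BJ)/def2-SVP.

How often such an estimate holds was counted on some computed cases of the class; for further cases it may hold less often.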